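`[CH:5]#[CH:2].CO[B:7](OC)[Cl:9]`

As drawn, B7 carries two methoxy groups and the chlorine Cl9, while C5 and C2 of the alkyne each carry one hydrogen and nothing else: `[CH:5]#[CH:2].CO[B:7](OC)[Cl:9]>>CO[B:7](OC)/[CH:5]=[CH:2]\[Cl:9]`. As drawn, from left to right, this step is a haloboration of an alkyne, boron and the halogen adding to one side over four centres. Three bonds change in the drawing: C5-B7 forms, C2-Cl9 forms, and B7-Cl9 breaks. In the product, boron and chlorine stand on the same side of the double bond.

The forecaster pictured a single four-centre motion. It reasoned that the alkyne electrons would flow into the empty orbital on B7. The forecaster argued that the oxygen lone pairs of the methoxy groups would make boron a weaker acceptor. The alkyne would then have to push harder, and that should raise the barrier. For the energy of the step, the forecaster reasoned that a carbon-boron bond and a carbon-chlorine bond would replace a boron-chlorine bond and one alkyne pi bond. It expected the oxygen donation to boron to remain in the product. The forecaster judged the loss of chlorine donation to be minor. It concluded that the step should run clearly downhill.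

The calculation now takes over from the structures. Energies are given in electronic energy at ωB97M-V/def2-TZVP//B3LYP-D3(BJ)/def2-SVP in the gas phase, unless something else is named, and a barrier is counted from the separated molecules. For the saddle point the calculation finds a 33.7 kcal/mol barrier in electronic energy above the separated molecules at ωB97M-V/def2-TZVP//B3LYP-D3(BJ)/def2-SVP in the gas phase. The blind forecast of 32.0 kcal/mol for the barrier in electronic energy above the separated molecules at ωB97M-V/def2-TZVP//B3LYP-D3(BJ)/def2-SVP in the gas phase was 1.7 kcal/mol too low, which counts as a hit.

One saddle point can be quoted in several kinds of energy, each correct on its own terms. The first rung of that ladder is a 34.0 kcal/mol barrier in electronic energy with zero-point energy above the separated molecules at ωB97M-V/def2-TZVP//B3LYP-D3(BJ)/def2-SVP in the gas phase. The second rung is a 33.1 kcal/mol barrier in enthalpy above the separated molecules at ωB97M-V/def2-TZVP//B3LYP-D3(BJ)/def2-SVP in the gas phase. Going from electronic energy to free energy (harmonic, 1 atm) at B3LYP-D3(BJ)/def2-SVP in the gas phase raises the barrier, counted from the separated molecules, by 11.3 kcal/mol. The saddle point then stands at a 45.0 kcal/mol barrier in free energy (harmonic, 1 atm) above the separated molecules at ωB97M-V/def2-TZVP//B3LYP-D3(BJ)/def2-SVP in the gas phase. A separate treatment of the low modes leaves a 44.5 kcal/mol barrier in free energy (low modes after Grimme, 1 atm) above the separated molecules at ωB97M-V/def2-TZVP//B3LYP-D3(BJ)/def2-SVP in the gas phase.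

The standard state of a free energy for dissolved molecules is a concentration of unit molarity for each species, taken in place of a fixed pressure. On that footing stands a 43.1 kcal/mol barrier in free energy (harmonic, 1 M) above the separated molecules at ωB97M-V/def2-TZVP//B3LYP-D3(BJ)/def2-SVP in the gas phase. Both choices at once yield a 42.6 kcal/mol barrier in free energy (low modes after Grimme, 1 M) above the separated molecules at ωB97M-V/def2-TZVP//B3LYP-D3(BJ)/def2-SVP in the gas phase.

What remains is where the step leads. The path ends at a -13.1 kcal/mol reaction energy in electronic energy between the minima at the two ends of the path at ωB97M-V/def2-TZVP//B3LYP-D3(BJ)/def2-SVP in the gas phase. The geometry level returns a -15.5 kcal/mol reaction energy in electronic energy between the minima at the two ends of the path at B3LYP-D3(BJ)/def2-SVP in the gas phase. The separate molecules stand at a -16.2 kcal/mol reaction energy in electronic energy between the separate, relaxed molecules of the two sides at ωB97M-V/def2-TZVP//B3LYP-D3(BJ)/def2-SVP in the gas phase. The blind forecast of -24.0 kcal/mol for the reaction energy in electronic energy between the separate, relaxed molecules of the two sides at ωB97M-V/def2-TZVP//B3LYP-D3(BJ)/def2-SVP in the gas phase was 7.8 kcal/mol too low.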